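Notes to self on one acyl shift. What the forecaster could see: the two structures, the bonds that change, the level, the medium and what was asked. What it could not see: any number of the calculation.

The step as drawn: `CC[C:6](=[O:1])/[CH:2]=[C:5](/C)[O:7][C:9](=O)c1ccc(Cl)cc1>>CC/[C:6]([O:1][C:9](=O)c1ccc(Cl)cc1)=[CH:2]/[C:5](C)=[O:7]`. The step drawn here, read from left to right, is a 1,5-shift of an acyl group between the two oxygens of an enol ester of a 1,3-dicarbonyl compound.

Reading the left side of the arrow: O7 links C5 to the acyl carbon C9, and C9 also carries its own carbonyl oxygen and a chlorophenyl ring. C5 bears a methyl group and C6 bears an ethyl group. C2 stands between them with one hydrogen. O1 is the ketone oxygen on C6, and C2-C5 is drawn as a double bond. Reading across to the right side: O1-C9 forms and O7-C9 breaks. In the same step O1-C6 drops to a single bond, C6-C2 rises to a double bond, C2-C5 drops to a single bond and C5-O7 rises to a double bond. The acyl group has changed oxygens, and the ketone now stands on C5.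

The forecaster pictured O1 attacking C9 while O7 let go, with the electrons moving in a closed loop. Nothing would need to leave or be protonated, so the forecaster concluded that the whole motion would be concerted. It reasoned that C9 would take on a roughly tetrahedral character on the way through. The forecaster reasoned that reactant and product would be nearly equal in energy because only an ethyl group and a methyl group would set the two ends apart. From that near balance the forecaster concluded that the transition state would be close to symmetric and central along the path. Both O1-C9 and O7-C9 should be stretched well past an ordinary ester single bond, near the middle of the range between bonded and separated. The forecaster expected O1-C9 to be a little longer than O7-C9 because it assumed the ethyl ketone would give the reactant a slight edge, but this runs Hammond's postulate backwards: a more stable reactant would point to a later transition state, with O1-C9 the shorter of the two. For the height of the barrier, the forecaster judged that the chlorophenyl group would be mildly withdrawing and would ease attack at C9. It also thought that the group would keep the ester conjugation strong, so it expected the gain to be modest. The forecaster argued that rehybridizing C9 would be costly in a neutral shift with no catalyst, and that this cost should carry the barrier.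

Now the calculation. Unless something else is named, an energy here is a free energy (low modes after Grimme, 1 M) at ωB97M-V/def2-TZVP on geometries from B3LYP-D3(BJ)/def2-SVP in the gas phase, and a barrier is counted from the minimum at the reactant end of the path. The balance of the step comes to a reaction energy of 0.4 kcal/mol in free energy (low modes after Grimme, 1 M) between the minima at the two ends of the path at ωB97M-V/def2-TZVP//B3LYP-D3(BJ)/def2-SVP in the gas phase. The step faces a barrier of 15.9 kcal/mol in free energy (low modes after Grimme, 1 M) above the minimum at the reactant end of the path at ωB97M-V/def2-TZVP//B3LYP-D3(BJ)/def2-SVP in the gas phase. The blind forecast of 26.0 kcal/mol for the barrier in free energy (low modes after Grimme, 1 M) above the minimum at the reactant end of the path at ωB97M-V/def2-TZVP//B3LYP-D3(BJ)/def2-SVP in the gas phase lies 10.1 kcal/mol over the calculated value.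

Bond lengths next, beginning with the one that breaks. The optimised structure at the reactant end has O7-C9 at 1.38 Å at the reactant end of the path, and the transition state has O7-C9 at 1.71 Å at the transition state. The forecast of 1.86 Å for O7-C9 is 0.15 Å longer than the calculated value and counts as a hit.

Now the forming bond, seen from the product side. The product end has O1-C9 at 1.38 Å at the product end of the path, and the transition state has O1-C9 at 1.72 Å at the transition state. The forecast of 1.92 Å for O1-C9 is 0.20 Å longer than the calculated value. Side by side, O1-C9 at the transition state, 1.72 Å, and O7-C9, 1.71 Å, are about the same.

On to the electrons: the charges are IAO charges and the bond orders are of Wiberg's kind, in the IAO basis, at B3LYP-D3(BJ)/def2-SVP. On the migrating carbon the calculation puts a charge of 0.52 e on C9 at the reactant end of the path beside a charge of 0.53 e on C9 at the transition state. The oxygen that receives the acyl group has a charge of -0.43 e on O1 at the reactant end of the path beside a charge of -0.38 e on O1 at the transition state. The oxygen that gives it up has a charge of -0.33 e on O7 at the reactant end of the path beside a charge of -0.38 e on O7 at the transition state.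

Along the chain, the O1 side of the transition state has a bond order of 1.39 for O1-C6 and a bond order of 1.36 for C6-C2. The O7 side has a bond order of 1.36 for C2-C5 and a bond order of 1.39 for C5-O7.

That leaves the two bonds at the migrating group, where the transition state has a bond order of 0.50 for O1-C9 and a bond order of 0.50 for O7-C9. On average the two forming and breaking bonds stand at 50% of their change in bond order. Along the path O1-C9 and O7-C9 change together, and O1-C9 and O7-C9 are about equally far along at the transition state. The path runs in one stage, with a synchronicity of 1.00 at the transition state. The blind forecast that the transition state would be central holds: the saddle point is central.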